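`COc1cccc[c:8]1[C:2](=O)[N:9]=[N+:4]=[N-:7]`

Notes to self, reading the groups off the drawing. The reactant is a benzene ring with two neighbouring substituents: a methoxy group on one ring carbon and, on the ring carbon next to it, labelled C8, a carbonyl carbon, labelled C2. C2 bears a doubly bonded oxygen and an azide chain, which makes the molecule an acyl azide. The chain runs N9, N4, N7. N9 is singly bonded to C2 and doubly bonded to N4; N4 carries a formal plus charge and is doubly bonded to N7, which carries a formal minus charge. The methoxy group is therefore ortho to C8, one ring position away from the reacting carbon, and none of its own bonds is among those that change.

As drawn: `COc1cccc[c:8]1[C:2](=O)[N:9]=[N+:4]=[N-:7]>>COc1cccc[c:8]1[N:9]=[C:2]=O.[N:4]#[N:7]`.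

As drawn, from left to right, this step is a Curtius rearrangement.

Now set the two sides against each other. Two bonds break and one forms, and all of them lie around C2 and N9. At the ring, C8-C2 breaks and C8-N9 forms: the ring carbon that held the carbonyl carbon in the reactant is bonded to nitrogen in the product. In the chain, N9-N4 breaks, and this releases N4 and N7 as a separate molecule, `[N:4]#[N:7]`. N4-N7, a double bond as drawn in the reactant, is a triple bond there, and the formal charges on N4 and N7 are gone. C2-N9 rises to a double bond. What is new in `COc1cccc[c:8]1[N:9]=[C:2]=O` is the isocyanate group on the ring: N9 bears the ring carbon C8 and a double bond to C2, and C2 bears two double bonds, one to N9 and one to its oxygen.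

B3LYP-D3(BJ)/def2-SVP for energies, geometries and harmonic frequencies alike, an ideal gas at 298.15 K and 1 atm; in this class one molecule passes through the saddle point, and barriers count from the reactant at its lowest located minimum.

The Gibbs free energy of activation is the electronic barrier plus the changes in zero-point energy and thermal enthalpy, plus the entropy term, which is minus the temperature times the change in entropy.

36.2 kcal/mol in electronic energy, 32.6 kcal/mol in free energy: a correction of -3.6 kcal/mol.

By itself the entropy term is -1.1 kcal/mol: on one molecule's way to the saddle point, translation and nearly all rotation stay as they were.

Over 220 counted reactions of the class: a median of -3.6 kcal/mol, -4.9 kcal/mol to -3.1 kcal/mol for four in five; here it lies inside that range.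

Among these reactions a correction of -3.6 kcal/mol brought the electronic barrier to the one in free energy, within a margin of 1.3 kcal/mol, in at least four cases in five.

Here: 32.6 kcal/mol with the median correction, 32.6 kcal/mol by the calculation: 0.0 kcal/mol apart, inside the margin. This step's electronic barrier is better taken from ωB97M-V/def2-TZVP, which on the same geometries gives 27.3 kcal/mol.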